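The bonds to be made in `CC(=O)[CH:8]=[N+:1]=[N-:4].C[C:2]#[C:7]Br>>CC(=O)[C@@H:8]1[N:1]=[N:4][C:7](Br)=[C:2]1C` are C8-C2 and N4-C7, and none is broken outright. C8-N1 drops to a single bond and C2-C7 drops to a double bond. N1-N4 is drawn double on both sides of the arrow. Each new bond joins an atom of one molecule to an atom of the other, which closes a ring. As drawn, from left to right, this step is a 1,3-dipolar cycloaddition of a diazo compound to an alkyne.

What are the two molecules? The diazo compound `CC(=O)[CH:8]=[N+:1]=[N-:4]` holds a chain of three atoms, C8, N1 and N4, linked by two double bonds, with a formal positive charge on N1 and a formal negative charge on N4. The alkyne `C[C:2]#[C:7]Br` holds the triple bond C2-C7.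

What sits on the reacting atoms? C8 bears one hydrogen and an acetyl group, and the carbonyl carbon of that group is bonded directly to C8. N1 and N4 bear no group at all, and N4 is the open end of the chain. C2 bears a methyl group. C7 bears a bromine atom.

Which end goes to which? C8, the carbon end of the diazo chain, is joined to C2, the carbon with the methyl group. N4, the nitrogen end, is joined to C7, the carbon with the bromine atom. The carbon with the acetyl group and the carbon with the methyl group become ring neighbours, and the carbon with the bromine atom stands beside a ring nitrogen.

What does the product look like? In `CC(=O)[C@@H:8]1[N:1]=[N:4][C:7](Br)=[C:2]1C` the ring runs from C8 to N1, N4, C7, C2 and back to C8. It holds two double bonds, N1-N4 and C2-C7, and both formal charges are gone. C8 now has four single bonds, to its hydrogen, to the acetyl carbon, to N1 and to C2, and it is drawn as a stereocentre. The acetyl group, the methyl group and the bromine atom stay on the carbons that bore them.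

What shape has the step at its saddle point? There the reacting atoms form a ring of five atoms, and the carbonyl of the acetyl group is turned s-trans to the reacting C8-N1 double bond. A path leads from that point down to both ends. How far have C8-C2 and N4-C7 come on it, and does this step go with its class?

How far a bond has come means the share that it has made of its change in Wiberg bond order between the path's two ends; energies are electronic, at B3LYP-D3(BJ)/def2-SVP, in the gas phase, counted from the complex of the two partners. The barrier comes to 23.1 kcal/mol, the reaction energy to -42.8 kcal/mol. The saddle point has C8-C2 at 2.31 Å (bond order 0.27) and N4-C7 at 2.24 Å (bond order 0.28).

The 233 steps of its class, computed alike, have a median of 27% for how far the two forming bonds have come at the saddle point, and eight of ten lie between 23% and 30%; here it is 26% on the mean: this step lies inside that span. Up to a reaction energy of -44.0 kcal/mol, their median, these steps make up the more downhill half, with saddle points at a median of 25%; the other half at 28%: in this class the bonds have come less far at the saddle points of the more downhill steps; this step is of the less downhill half. Three classes computed alike, in the order of their median reaction energies, each with that median and with the median of how far the bonds have come at its saddle points: this step's class, 233 steps: -44.0 kcal/mol, 27%; a four-electron ring opening of a 2H-oxete, 209 steps: -27.6 kcal/mol, 48%; a Diels-Alder reaction of an azine with an alkene, 210 steps: -7.0 kcal/mol, 42%. Within 4 points of the median of this step's class: there lie eight of ten or more of its steps, and so much a next step of the class has to allow for; less far the more downhill that next step is. At the more reliable ωB97M-V/def2-TZVP the median reaction energy for the Diels-Alder reaction of an azine with an alkene would be about -13 kcal/mol in place of -7.0 kcal/mol.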